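How high is the barrier of the step `c1ccc([N-:3][N+:6]#[CH:5])cc1.c1ccc([N:1]=[C:2]=[S:7])cc1>>c1ccc(-[n:3]2[n:6][cH:5][s:7]/[c:2]2=[N:1]/c2ccccc2)cc1`, and how does the quoted number depend on the kind of energy and on the point from which it is counted?

Two bonds form, C5-S7 and N3-C2. C5 is the terminal carbon of `[CH:5]#[N+:6][N-:3]c1ccccc1`, and it bonds to S7, the sulfur of `[S:7]=[C:2]=[N:1]c1ccccc1`. N3 carries a phenyl ring and the negative formal charge, and it bonds to C2, the carbon between S7 and N1. S7-C2 drops to a single bond. C5-N6 is drawn triple in the reactant and double in the product. The drawn product `c1ccc(/N=c2/scnn2-c2ccccc2)cc1` carries a five-membered ring, and both phenyl rings stay as they are.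

As drawn, from left to right, this step is a 1,3-dipolar cycloaddition of a nitrile imine to an isothiocyanate.

Two matters stay open. Which kind of energy does a quoted barrier refer to? From which zero is it counted, the separated molecules or the complex that they form?

The answer begins with the bare electronic energy. Here the level here is ωB97M-V/def2-TZVP//B3LYP-D3(BJ)/def2-SVP in the gas phase and the kind of energy electronic energy, save where another is named; a barrier is measured from the separated molecules. The calculation finds a 9.1 kcal/mol barrier in electronic energy above the separated molecules at ωB97M-V/def2-TZVP//B3LYP-D3(BJ)/def2-SVP in the gas phase.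

Zero-point energy is the next term to include, and the step then shows a 9.5 kcal/mol barrier in electronic energy with zero-point energy above the separated molecules at ωB97M-V/def2-TZVP//B3LYP-D3(BJ)/def2-SVP in the gas phase. The enthalpy of activation is the enthalpy difference between the saddle point and the starting point of the count. This step has a 9.3 kcal/mol barrier in enthalpy above the separated molecules at ωB97M-V/def2-TZVP//B3LYP-D3(BJ)/def2-SVP in the gas phase. Free energy is the next kind, and the harmonic treatment yields a 22.5 kcal/mol barrier in free energy (harmonic, 1 atm) above the separated molecules at ωB97M-V/def2-TZVP//B3LYP-D3(BJ)/def2-SVP in the gas phase. Treating the low modes after Grimme yields a 23.7 kcal/mol barrier in free energy (low modes after Grimme, 1 atm) above the separated molecules at ωB97M-V/def2-TZVP//B3LYP-D3(BJ)/def2-SVP in the gas phase.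

The standard state is the remaining term to vary. With the harmonic treatment, the other standard state brings a 20.6 kcal/mol barrier in free energy (harmonic, 1 M) above the separated molecules at ωB97M-V/def2-TZVP//B3LYP-D3(BJ)/def2-SVP in the gas phase. Under that same standard state, the treatment after Grimme brings a 21.8 kcal/mol barrier in free energy (low modes after Grimme, 1 M) above the separated molecules at ωB97M-V/def2-TZVP//B3LYP-D3(BJ)/def2-SVP in the gas phase.

Now the zero moves to the other starting point. The calculation then arrives at a 16.2 kcal/mol barrier in electronic energy above the complex of the two partners at ωB97M-V/def2-TZVP//B3LYP-D3(BJ)/def2-SVP in the gas phase. For the harmonic free energy, the same zero brings a 19.0 kcal/mol barrier in free energy (harmonic, 1 M) above the complex of the two partners at ωB97M-V/def2-TZVP//B3LYP-D3(BJ)/def2-SVP in the gas phase.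

How far apart do the two zeros lie? Counted from the complex of the two partners the barrier in electronic energy at B3LYP-D3(BJ)/def2-SVP in the gas phase is 8.8 kcal/mol higher than counted from the separated molecules. One caution: in a basis of this size each partner borrows the other's basis functions once the two are close, which lowers the complex and the transition state by a few kcal/mol against the separated molecules (basis-set superposition).

Where does the step lead? The step shows a reaction energy in electronic energy between the minima at the two ends of the path at B3LYP-D3(BJ)/def2-SVP in the gas phase that comes to -40.6 kcal/mol. It also shows a reaction energy in electronic energy between the minima at the two ends of the path at ωB97M-V/def2-TZVP//B3LYP-D3(BJ)/def2-SVP in the gas phase that comes to -50.4 kcal/mol.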